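I start at the reactant end of the path. One molecule, one step, and I write it out so that I can read it: `CCOC(=O)C[CH2:1][C:3](=O)[N:8]=[N+:9]=[N-:2]>>CCOC(=O)C[CH2:1][N:8]=[C:3]=O.[N:9]#[N:2]`. As drawn, from left to right, this step is a Curtius rearrangement.

Now the atoms, one at a time. C3 is the carbonyl carbon. It carries its oxygen, and it is bonded to C1 on one side and to N8 on the other. N8 is the inner nitrogen of a chain of three: N8, N9, N2. As drawn, N9 bears a formal plus charge and N2 a formal minus charge. C1 is a methylene carbon. A second methylene joins it to the ethyl ester group. That ester group is the same on both sides of the arrow, so I set it aside.

Now the right side of the arrow. C1 is bonded to N8. N8 is joined to C3 by a double bond, and C3 still holds its oxygen. N9 and N2 have left as dinitrogen.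

I list what has to happen. C1-N8 forms. C1-C3 breaks. N8-N9 breaks. C3-N8 rises to a double bond. N9-N2 rises to a triple bond. I count two bonds broken and one new bond. C1 changes its partner, from C3 to N8.

Three things are open for me. How high is the barrier? Where on the path does the transition state lie? Does N8-N9 change together with the bonds at C1, or do they change one after the other?

I fix my terms now. The level is B3LYP-D3(BJ)/def2-SVP in the gas phase and the energies are given in electronic energy, unless something else is named; a barrier is counted from the minimum at the reactant end of the path. By bond order is meant the Wiberg bond order in the IAO basis.

I walk along the path from the reactant. The atoms to watch are C1, C3, N8 and N9. N8 has to part from N9 and meet C1, so I read all three bonds at each stop. At 24% of the stretch of the path in which the bonds change the electronic energy at B3LYP-D3(BJ)/def2-SVP in the gas phase is 37.5 kcal/mol above the minimum at the reactant end of the path, with C1-N8 at 2.19 Å (bond order 0.16), C1-C3 at 1.59 Å (0.79), N8-N9 at 1.81 Å (0.47).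

Next, the top of the climb. Where is it? The transition state lies at 26% of the stretch of the path in which the bonds change. I note that position and commit to it. Judged by how far the bond changes have come, the transition state is early.

Now its height. The calculation gives the step a 37.5 kcal/mol barrier in electronic energy above the minimum at the reactant end of the path at B3LYP-D3(BJ)/def2-SVP in the gas phase. Right beside it stands a 29.4 kcal/mol barrier in electronic energy above the minimum at the reactant end of the path at ωB97M-V/def2-TZVP//B3LYP-D3(BJ)/def2-SVP in the gas phase.

That settles the barrier. Now the sequence. I take N8-N9 and set it against each bond at C1 in turn. Along the path C1-N8 lags behind N8-N9. Along the path C1-C3 lags behind N8-N9.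

How many stages does the path have? The path runs in one stage.

I walk on. Next I read C1 against both its partners once more, and N8 against N9. At 98% of the stretch of the path in which the bonds change the electronic energy at B3LYP-D3(BJ)/def2-SVP in the gas phase is 22.0 kcal/mol below the minimum at the reactant end of the path, with C1-N8 at 1.52 Å (bond order 0.89), C1-C3 at 2.12 Å (0.06), N8-N9 at 2.77 Å (0.01). The point at 98% of that stretch is not the path's end: its energy stands 23.7 kcal/mol above the minimum at the product end of the path. The step has a reaction energy of -45.7 kcal/mol in electronic energy between the minima at the two ends of the path at B3LYP-D3(BJ)/def2-SVP in the gas phase. On the same geometries the more reliable ωB97M-V/def2-TZVP gives this step a reaction energy of -53.3 kcal/mol.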